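Which bonds have to be made here, and between which labelled atoms? You can read them off the reaction as drawn: `C1CC1[N+:4](=[CH2:1])[O-:6].C[C:2]([N+](=O)[O-])=[CH2:7]>>C[C@:2]1([N+](=O)[O-])[CH2:1][N:4](C2CC2)[O:6][CH2:7]1`. The step drawn here, read from left to right, is a 1,3-dipolar cycloaddition of a nitrone to an alkene. What are the two molecules? On the left you have the nitrone `[CH2:1]=[N+:4]([O-:6])C1CC1`: C1 is a methylene end, double-bonded to N4; N4 carries the positive charge and bears a cyclopropyl group and O6; O6 carries the negative charge. Its partner is the alkene `[CH2:7]=[C:2](C)[N+](=O)[O-]`: C2 bears a methyl group and a nitro group, and C7 is a methylene end, double-bonded to C2. Which atoms meet? C1-C2 forms and O6-C7 forms, and these two new bonds close a ring in the product, `C[C@@:2]1([N+](=O)[O-])[CH2:7][O:6][N:4](C2CC2)[CH2:1]1`. C1-N4 drops to a single bond, and C2-C7 drops to a single bond. What does each reacting atom bear now? C2 bears the methyl group, the nitro group, C1 and C7; N4, now neutral, bears the cyclopropyl group, C1 and O6; O6 links N4 to C7. In this class two molecules meet at the saddle point; its barriers here are measured from the separated molecules, at B3LYP-D3(BJ)/def2-SVP, gas phase, on that level's own geometries and harmonic frequencies. Zero-point energy is what a molecule's vibrations keep at absolute zero; a barrier takes in its change from starting point to saddle point. This step's barrier: 3.0 kcal/mol in electronic energy, 4.6 kcal/mol with zero-point energy; the correction is +1.6 kcal/mol. In the 319 steps counted for this class the median correction is +1.6 kcal/mol, four in five from +1.2 kcal/mol to +1.9 kcal/mol; this step's correction lies inside that range. To estimate a further step of this class, add 1.6 kcal/mol to its electronic barrier and expect to be within 0.4 kcal/mol, as for at least four in five counted steps. Applied here the rule yields 4.6 kcal/mol, the calculation 4.6 kcal/mol; that leaves 0.0 kcal/mol, which is inside the margin.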